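What comes to mind first on seeing `CC[C:1](CC)([CH2:2]C(C)=O)[S@:5](C)=[O:4]>>CC[C:1](CC)=[CH:2]C(C)=O.C[S:5][OH:4]`? The forecaster pictured O4 reaching across to H2 through a cycle of C1, C2, H2, O4 and S5. The step drawn here, read from left to right, is a sulfoxide syn elimination. As drawn, H2-O4 forms, H2-C2 breaks and C1-S5 breaks, S5-O4 drops to a single bond, and C2-C1 rises to a double bond beside the ketone.

What would one need to know to estimate the height of this step? The forecaster reasoned that H2 should be acidic on a carbon next to the ketone. It reasoned that the C1-S5 bond should be weak at a tertiary carbon bearing two ethyl groups. The forecaster thought that the new double bond should also gain a little from conjugation with the ketone. The forecaster argued that these effects should lower the barrier.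

And what of the geometry at the top of the climb? The forecaster pictured H2 between C2 and O4 and slightly closer to C2. It expected C1-S5 to be stretched but still unbroken. The forecaster concluded that the transition state should be central, with neither reactant-like nor product-like character on top.

Three things now have to be established: the height, the distances and the state of the bonds. One convention has to stand before any height: unless something else is named, an energy here is an electronic energy at ωB97M-V/def2-TZVP on geometries from B3LYP-D3(BJ)/def2-SVP in the gas phase and a barrier is counted from the reactant at its lowest located minimum. Level after level on the same structures (the saddle point and the minima on both sides, from B3LYP-D3(BJ)/def2-SVP), the barrier in electronic energy above the reactant at its lowest located minimum in the gas phase reads 14.1 kcal/mol at B3LYP-D3(BJ)/def2-SVP, 18.1 kcal/mol at B3LYP-D3(BJ)/6-31G(d), 14.2 kcal/mol at PBE0-D3(BJ)/def2-SVP, 19.5 kcal/mol at PBE0-D3(BJ)/def2-TZVP and 23.3 kcal/mol at ωB97M-V/def2-TZVP. The blind forecast of 24.0 kcal/mol for the barrier in electronic energy above the reactant at its lowest located minimum at ωB97M-V/def2-TZVP//B3LYP-D3(BJ)/def2-SVP in the gas phase proved 0.7 kcal/mol too high, which counts as a hit.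

And how do the two sides of the step compare? The calculation arrives at a 14.6 kcal/mol reaction energy between the separate, relaxed molecules of the two sides, in electronic energy at ωB97M-V/def2-TZVP//B3LYP-D3(BJ)/def2-SVP in the gas phase.

How far has the hydrogen travelled at the saddle point? Its starting point is H2-C2 at 1.11 Å at the reactant end of the path, and the optimised saddle structure has H2-C2 at 1.41 Å at the transition state. The bond it is heading for ends as H2-O4 at 0.97 Å at the product end of the path, and the saddle structure holds H2-O4 at 1.22 Å at the transition state. The guess that H2 would lie slightly closer to C2 did not hold, as it lies closer to O4. The forecast of 1.35 Å for H2-O4 proved 0.13 Å too long.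

What about the carbon-sulfur bond? It begins as C1-S5 at 1.92 Å at the reactant end of the path and reaches C1-S5 at 2.22 Å at the transition state. The forecast of 2.45 Å for C1-S5 proved 0.23 Å too long.

A distance leaves open how much of each bond remains, and that needs a second measure. For that measure, the charges are IAO charges and the bond orders are of Wiberg's kind, in the IAO basis, at B3LYP-D3(BJ)/def2-SVP. The two bonds at the hydrogen stand at H2-C2 with a bond order of 0.40 at the transition state and H2-O4 with a bond order of 0.46. Beside them the saddle structure has C1-S5 with a bond order of 0.54 and C2-C1 with a bond order of 1.20. The bond order of C1-S5 at the transition state, 0.54, is larger than that of H2-C2, 0.40.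

Where has the charge gone by this point? The sulfur atom carries 0.98 e on S5 at the reactant end of the path and then 0.71 e on S5 at the transition state. The oxygen atom carries -0.87 e on O4 at the reactant end of the path and then -0.70 e on O4 at the transition state.

How far has each bond come on its way to the product? H2-C2 has covered 55% of the way to its product bond order, and H2-O4 has covered 53% of the way to its product bond order. At the transition state, H2-C2 and H2-O4 are about equally far along. C1-S5 has covered 32% of the way to its product bond order at the transition state, and H2-C2 is further along than C1-S5 at the transition state.

Does the path fall into separate parts? Along the path the bonds change in one stage.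

That leaves the look of the saddle point as a whole. The three forming and breaking bonds have made 47% of their change in bond order on average at the transition state, with a synchronicity of 0.84 at the transition state. The blind forecast that the transition state would be central holds: this is a central transition state.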